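`C=[C:4]=[C:9](O)[CH:8](N)[OH:5]`

How high is the barrier of this step, and what margin do I keep on a further step of its kind?

Let us begin with what sits on the reacting atoms. C8 bears a hydrogen, an amino group and the hydroxyl group with oxygen O5; its neighbour C9 bears a second hydroxyl group; C4 bears no group at all, only its double bonds to C9 and to a terminal methylene carbon. The reaction as drawn is `C=[C:4]=[C:9](O)[CH:8](N)[OH:5]>>C=[C:4]([OH:5])/[C:9](O)=[CH:8]/N`.

This step is classed by the bonds that change in it: a carbon-oxygen bond forms, a carbon-oxygen bond breaks, a carbon-carbon single bond becomes a double bond and a carbon-carbon double bond becomes a single bond; the other members are steps that start from one molecule, taken from two public data sets and computed anew, that share this pattern. For the class it counts which bonds change and which of them share an atom, nothing else in the molecule; no member has more than 10 non-hydrogen atoms.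

The reactant, `C=[C:4]=[C:9](O)[CH:8](N)[OH:5]`, is an allene: the methylene carbon, C4 and C9 form the allene unit, and C8, joined to C9 by a single bond, is the one saturated carbon of the chain. Reactant and product are isomers, each with four carbons, two oxygens and one nitrogen. C8 and C4 are both bonded to C9 and not to each other, so the C8-O5 bond that breaks and the C4-O5 bond that forms lie at the two ends of the stretch C8, C9, C4. The C9-C4 double bond drops to a single bond, and C9-C8 rises to a double bond. At the saddle point C4, C9, C8 and O5 form a ring of four atoms. The product, `C=[C:4]([OH:5])/[C:9](O)=[CH:8]/N`, is a diene whose new double bond joins C9 to C8, and C4 now bears the hydroxyl group with O5.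

Both barriers count from the minimum at the reactant end of the path, at B3LYP-D3(BJ)/def2-SVP, with geometries and harmonic frequencies of that level, as an ideal gas at 298.15 K and 1 atm; in this class one molecule passes through the saddle point. A free energy of activation holds more than the electronic barrier: the changes in zero-point energy and thermal enthalpy, and the entropy change times minus the temperature. This step has an electronic barrier of 47.2 kcal/mol; in free energy it stands at 45.9 kcal/mol: a correction of -1.3 kcal/mol. -2.2 kcal/mol is the median correction over 284 of the class's steps, and -3.3 kcal/mol to -0.7 kcal/mol holds four in five of them; the step told here lies inside that range. With 2.2 kcal/mol taken off, the electronic barrier met the barrier in free energy within 1.5 kcal/mol in at least four of five counted steps; the same serves for a further step of the class. 47.2 kcal/mol less 2.2 kcal/mol leaves 45.0 kcal/mol; computed: 45.9 kcal/mol; the gap, 0.9 kcal/mol, lies inside the margin.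

How often such an estimate holds was counted on some computed cases of the class; for further cases it may hold less often.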